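How high is the barrier of `O=C/[CH:8]=[CH:3]/[CH2:1][SiH3:7]>>O=C[C@@H:8]([CH:3]=[CH2:1])[SiH3:7]`, and which of the numbers that carry that name is meant?

Si7-C8 has to form and Si7-C1 has to break. In the reactant the silyl group stands on C1, the end carbon of the chain, while C8 carries the carbonyl group and the double bond to C3. In the product Si7 stands on C8, the carbonyl group remains on that same carbon, and C1 has become a methylene end. C1-C3 rises to a double bond and C3-C8 drops to a single bond. As drawn, from left to right, this step is a 1,3-silyl shift of an allylsilane.

Three things are open. How high does the saddle point stand above the reactant? How far does that height move from one kind of energy to the next? From which minimum does the count start?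

Energies are given in electronic energy at ωB97M-V/def2-TZVP//B3LYP-D3(BJ)/def2-SVP in the gas phase, unless something else is named, and a barrier is counted from the reactant at its lowest located minimum. The answer starts from the bare electronic energy, where the step has a barrier in electronic energy above the reactant at its lowest located minimum at ωB97M-V/def2-TZVP//B3LYP-D3(BJ)/def2-SVP in the gas phase that comes to 42.8 kcal/mol.

The first correction brings the vibrational motion that remains at the lowest level into the count. The step then shows a barrier in electronic energy with zero-point energy above the reactant at its lowest located minimum at ωB97M-V/def2-TZVP//B3LYP-D3(BJ)/def2-SVP in the gas phase that comes to 42.2 kcal/mol. Going from electronic energy to electronic energy with zero-point energy at B3LYP-D3(BJ)/def2-SVP in the gas phase moves the barrier, counted from the reactant at its lowest located minimum, by 0.6 kcal/mol, which counts as about the same.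

The enthalpy of activation is the difference in enthalpy between the transition state and the reactant, with zero-point and thermal motion included in both. Here the calculation arrives at a barrier in enthalpy above the reactant at its lowest located minimum at ωB97M-V/def2-TZVP//B3LYP-D3(BJ)/def2-SVP in the gas phase that comes to 41.6 kcal/mol. Going from electronic energy to enthalpy at B3LYP-D3(BJ)/def2-SVP in the gas phase lowers the barrier, counted from the reactant at its lowest located minimum, by 1.2 kcal/mol.

Free energy is the next kind on the way, and the saddle point stands at a barrier in free energy (harmonic, 1 atm) above the reactant at its lowest located minimum at ωB97M-V/def2-TZVP//B3LYP-D3(BJ)/def2-SVP in the gas phase that comes to 43.4 kcal/mol. Going from electronic energy to free energy (harmonic, 1 atm) at B3LYP-D3(BJ)/def2-SVP in the gas phase moves the barrier, counted from the reactant at its lowest located minimum, by 0.6 kcal/mol, which counts as about the same. The treatment of the low vibrational modes is the next thing to change, which leads to a barrier in free energy (low modes after Grimme, 1 atm) above the reactant at its lowest located minimum at ωB97M-V/def2-TZVP//B3LYP-D3(BJ)/def2-SVP in the gas phase that comes to 43.1 kcal/mol. Going from electronic energy to free energy (low modes after Grimme, 1 atm) at B3LYP-D3(BJ)/def2-SVP in the gas phase moves the barrier, counted from the reactant at its lowest located minimum, by 0.3 kcal/mol, which counts as about the same.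

That leaves the standard state. Passing from the pressure standard to the concentration standard, the step shows a barrier in free energy (harmonic, 1 M) above the reactant at its lowest located minimum at ωB97M-V/def2-TZVP//B3LYP-D3(BJ)/def2-SVP in the gas phase that comes to 43.4 kcal/mol. With the low modes treated the other way, the same change of standard state leads to a barrier in free energy (low modes after Grimme, 1 M) above the reactant at its lowest located minimum at ωB97M-V/def2-TZVP//B3LYP-D3(BJ)/def2-SVP in the gas phase that comes to 43.1 kcal/mol.

All the figures so far start from the reactant at its lowest located minimum. The minimum at the reactant end of the path is a starting point of its own. The step also has a barrier in electronic energy above the minimum at the reactant end of the path at ωB97M-V/def2-TZVP//B3LYP-D3(BJ)/def2-SVP in the gas phase that comes to 41.3 kcal/mol.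

Where does the step lead, once Si7 stands on C8? The step shows a reaction energy of 4.6 kcal/mol in electronic energy between the minima at the two ends of the path at B3LYP-D3(BJ)/def2-SVP in the gas phase. The step has a reaction energy of 3.1 kcal/mol in electronic energy between the minima at the two ends of the path at ωB97M-V/def2-TZVP//B3LYP-D3(BJ)/def2-SVP in the gas phase.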